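Which number is "the barrier" of this step, when several are quoted for one saddle point?

Start with the structures, `C[C:6](=[CH2:4])[C:1](F)=[CH2:8].Fc1ccccc1C[CH:9]=[O:5]>>C[C:6]1=[C:1](F)[CH2:8][C@H:9](Cc2ccccc2F)[O:5][CH2:4]1`, and with what stands on the reacting atoms. C4 and C8 are the methylene ends of the diene. Its inner carbons carry the substituents: a fluorine on C1 and a methyl group on C6. In the other partner, C9 is an aldehyde carbon with one hydrogen, a double bond to O5, and a methylene link to a benzene ring that bears fluorine.

As drawn, from left to right, this step is a hetero-Diels-Alder reaction of a diene with a heterodienophile.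

Two bonds form, C8-C9 and C4-O5. C1-C6 rises to a double bond, while C8-C1, C6-C4 and C9-O5 each drop to a single bond. At the transition state the reacting atoms form a ring of six atoms, with an exo shape.

So there are three things to ask. How high is the barrier? What becomes of that number as the kind of energy changes? And what becomes of it on the same structures at other levels of theory?

We need one convention to begin with: what follows is electronic energy at ωB97M-V/def2-TZVP on geometries from B3LYP-D3(BJ)/def2-SVP in the gas phase, with each barrier counted from the separated molecules, wherever nothing else is named. On that convention, the step has a 23.7 kcal/mol barrier in electronic energy above the separated molecules at ωB97M-V/def2-TZVP//B3LYP-D3(BJ)/def2-SVP in the gas phase.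

Now take the kinds of energy in turn. With zero-point energy included, the step has a 25.5 kcal/mol barrier in electronic energy with zero-point energy above the separated molecules at ωB97M-V/def2-TZVP//B3LYP-D3(BJ)/def2-SVP in the gas phase. Enthalpy comes next, with a 24.9 kcal/mol barrier in enthalpy above the separated molecules at ωB97M-V/def2-TZVP//B3LYP-D3(BJ)/def2-SVP in the gas phase. Free energy brings a 38.5 kcal/mol barrier in free energy (harmonic, 1 atm) above the separated molecules at ωB97M-V/def2-TZVP//B3LYP-D3(BJ)/def2-SVP in the gas phase. The Grimme treatment of the low modes brings a 39.5 kcal/mol barrier in free energy (low modes after Grimme, 1 atm) above the separated molecules at ωB97M-V/def2-TZVP//B3LYP-D3(BJ)/def2-SVP in the gas phase.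

The standard state of a free energy for dissolved species is the fixed reference concentration at which each species is taken to stand. On that reference, the harmonic treatment brings a 36.6 kcal/mol barrier in free energy (harmonic, 1 M) above the separated molecules at ωB97M-V/def2-TZVP//B3LYP-D3(BJ)/def2-SVP in the gas phase. The Grimme treatment brings a 37.6 kcal/mol barrier in free energy (low modes after Grimme, 1 M) above the separated molecules at ωB97M-V/def2-TZVP//B3LYP-D3(BJ)/def2-SVP in the gas phase.

Now let us turn to the level of theory. Keeping the structures of the saddle point and of the minima on both sides as B3LYP-D3(BJ)/def2-SVP gave them, the barrier in electronic energy above the separated molecules in the gas phase is 17.4 kcal/mol at B3LYP-D3(BJ)/def2-SVP, 21.7 kcal/mol at B3LYP-D3(BJ)/def2-TZVP, 24.3 kcal/mol at M06-2X/def2-TZVP and 23.7 kcal/mol at ωB97M-V/def2-TZVP. Taking the shifts one at a time, set against B3LYP-D3(BJ)/def2-SVP, B3LYP-D3(BJ)/def2-TZVP//B3LYP-D3(BJ)/def2-SVP raises the barrier, counted from the separated molecules, by 4.3 kcal/mol; both barriers are in electronic energy in the gas phase. In the same way, set against B3LYP-D3(BJ)/def2-SVP, M06-2X/def2-TZVP//B3LYP-D3(BJ)/def2-SVP raises the barrier, counted from the separated molecules, by 6.9 kcal/mol; both barriers are in electronic energy in the gas phase.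

The path ends with a reaction energy of -23.2 kcal/mol in electronic energy between the minima at the two ends of the path at B3LYP-D3(BJ)/def2-SVP in the gas phase.

The same path ends with a reaction energy of -25.7 kcal/mol in electronic energy between the minima at the two ends of the path at ωB97M-V/def2-TZVP//B3LYP-D3(BJ)/def2-SVP in the gas phase.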